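`CCC[C:6]#[N+:5][S-:7].C[Se][CH:8]=[CH2:9]`

What sits on the reacting atoms? In `CCC[C:6]#[N+:5][S-:7]` a propyl group stands on C6, and N5 links C6 to the terminal sulfur S7. The alkene partner has a methylene end at C9 and its chalcogen group on C8: methylseleno in `[CH2:9]=[CH:8][Se]C`, methylthio in `[CH2:9]=[CH:8]SC`. The new bonds C6-C9 and S7-C8 form between the two partners. The product in each case holds a five-membered ring. The one change sits on C8, an atom that gains a bond, and C9 lies next to it.

What should that swap do to the barrier? The forecaster reasoned that the chalcogen lone pair would raise the occupied level of the alkene and push density toward C9. Sulfur was expected to donate reasonably well. Selenium should favour donation by its electronegativity, yet its larger and more diffuse lone pair was expected to overlap less well with the alkene. The forecaster concluded that the net donation would be similar. The forecaster argued that the polarizable selenium would give a small stabilization at the forming S7-C8 bond. These effects were expected to partly offset, and the forecaster concluded that the two barriers would lie very close together, with the methylseleno partner marginally below the methylthio partner.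

What follows is electronic energy at ωB97M-V/def2-TZVP on geometries from B3LYP-D3(BJ)/def2-SVP in the gas phase wherever nothing else is named, with each barrier counted from the separated molecules. For the pair of barriers, the blind forecast that the two barriers would come out about the same does not hold: the barrier in electronic energy above the separated molecules at ωB97M-V/def2-TZVP//B3LYP-D3(BJ)/def2-SVP in the gas phase for the methylthio member, 7.3 kcal/mol, is lower than that for the methylseleno member, 8.9 kcal/mol. The blind forecast of 0.5 kcal/mol for the gap between the two barriers in electronic energy above the separated molecules at ωB97M-V/def2-TZVP//B3LYP-D3(BJ)/def2-SVP in the gas phase came out 1.1 kcal/mol too small.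

Put as one difference, the barrier in electronic energy above the separated molecules at ωB97M-V/def2-TZVP//B3LYP-D3(BJ)/def2-SVP in the gas phase of the methylseleno member lies 1.6 kcal/mol above that of the methylthio member.

What happens at the two transition states? The group stands on C8, at one end of S7-C8, and the other new bond, C6-C9, lies at the methylene end. The bond orders are of Wiberg's kind, in the IAO basis, at B3LYP-D3(BJ)/def2-SVP. For these two bonds, the two members are about the same in the mean share of their change in bond order that the two forming bonds have made, the share of its change in bond order that C6-C9 has made, the share of its change in bond order that S7-C8 has made and the synchronicity, all at the transition state. The transition state is early in both members.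

Where does the step end? In the products `CCC[C:6]1=[N:5][S:7][C@H:8]([Se]C)[CH2:9]1` and `CCC[C:6]1=[N:5][S:7][C@H:8](SC)[CH2:9]1` the group stands on C8, now a ring carbon bonded to S7 and C9. The reaction energy in electronic energy between the separate, relaxed molecules of the two sides at ωB97M-V/def2-TZVP//B3LYP-D3(BJ)/def2-SVP in the gas phase for the methylthio member, -51.4 kcal/mol, and that for the methylseleno member, -51.1 kcal/mol, are about the same.

What does a second reading of the barriers give? The barrier in electronic energy above the separated molecules at B3LYP-D3(BJ)/def2-SVP in the gas phase for the methylseleno member, 2.4 kcal/mol, is higher than that for the methylthio member, 0.4 kcal/mol.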